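In `[CH2:8]=[C:1]([CH3:6])C#N` C1 bears a cyano group, and its two other neighbours are the methylene end C8, joined to it by the double bond, and the methyl carbon C6, whose three hydrogens include H6. In `[CH2:4]=[CH2:3]` C3 and C4 are the two methylene carbons of a double bond, each with two hydrogens and nothing else. The step as drawn is `N#C[C:1](=[CH2:8])[CH3:6].[CH2:4]=[CH2:3]>>N#C[C:1]([CH2:8][CH2:3][CH3:4])=[CH2:6]`.

A class here gathers steps in which the same bonds change; in this step a carbon-carbon bond forms, a carbon-hydrogen bond forms, a carbon-hydrogen bond breaks, a carbon-carbon single bond becomes a double bond and two carbon-carbon double bonds become single bonds; its fellow members are steps that start from two molecules, from a public data set, recomputed here. Membership goes by the changing bonds and by which of them share an atom, not by what else the molecules bear; the largest member has 10 non-hydrogen atoms.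

Which bonds are made and which are lost? C8-C3 forms, and it joins the two molecules. H6 passes from C6 to C4: C6-H6 breaks and C4-H6 forms in the same step.

What becomes of the double bonds? C1-C6 rises to a double bond. C8-C1 drops to a single bond, and C3-C4 drops to a single bond. At the saddle point the reacting atoms C1, C6, H6, C4, C3 and C8 form a ring of six atoms.

What is new in `[CH2:6]=[C:1](C#N)[CH2:8][CH2:3][CH3:4]`? C1 now carries a three-carbon chain that starts at C8, runs through C3 and ends at C4, a methyl carbon that bears the former H6, and C6 is now a methylene end.

Both barriers are electronic energies in the gas phase, counted from the separated molecules, on geometries from B3LYP-D3(BJ)/def2-SVP. +1.7 kcal/mol: by so much this step's barrier moves from M06-2X/def2-TZVP, 30.6 kcal/mol, to ωB97M-V/def2-TZVP, 32.3 kcal/mol. Among the 41 steps of its class computed alike the median move is +1.1 kcal/mol; between +0.5 kcal/mol and +1.5 kcal/mol lie eight of ten: this step lies over the upper end of that span. Take the barrier at M06-2X/def2-TZVP of a next step computed alike and add the median of its class; the barrier at ωB97M-V/def2-TZVP should lie within 0.6 kcal/mol of that: eight of ten or more of the counted steps lay inside. This step's own barriers, 30.6 kcal/mol at M06-2X/def2-TZVP and 32.3 kcal/mol at ωB97M-V/def2-TZVP, differ by 1.7 kcal/mol; the sum with the median, 31.7 kcal/mol, is 0.6 kcal/mol off, within the allowance; the allowance is the greater distance from the median to an end of the span, so a step past the end nearer the median may still lie within it. This step is itself among the 41 steps counted.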